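Which bonds have to be made and broken in `COC(=O)[CH:6]=[N+:7]=[N-:2].N#C[C:1]#[C:8]C#N>>COC(=O)[C@@H:6]1[N:7]=[N:2][C:8](C#N)=[C:1]1C#N`, and how high is the barrier of this step?

As drawn, from left to right, this step is a 1,3-dipolar cycloaddition of a diazo compound to an alkyne.

Start with the bonds. C6-C1 and N2-C8 are the two new bonds, and each joins an atom of one molecule to an atom of the other. No bond breaks outright: what the drawing takes away between the reacting atoms is bond order. C6-N7 drops to a single bond. C1-C8 is a triple bond in the alkyne and a double bond in the product. N7 and N2 are joined by a double bond in both drawings.

Now look at what sits at these atoms. The first molecule, `COC(=O)[CH:6]=[N+:7]=[N-:2]`, is methyl diazoacetate. Its reacting chain runs from C6 through N7 to N2. C6 carries one hydrogen and the methyl ester group, attached through the carbonyl carbon. N7 has a formal positive charge. N2, the end of the chain, has a formal negative charge and bears no other group. The second molecule, `N#C[C:1]#[C:8]C#N`, is dicyanoacetylene. C1 and C8 are its two alkyne carbons, and each bears one cyano group.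

The product, `COC(=O)[C@@H:6]1[N:7]=[N:2][C:8](C#N)=[C:1]1C#N`, has a new five-membered ring made of C6, N7, N2, C8 and C1, and it carries no formal charges. C6 now bears its hydrogen, the ester group, N7 and C1, and it is drawn as a stereocentre. C1 and C8 each keep their cyano group. At the saddle point the reacting atoms form a ring of five atoms, and the ester carbonyl group there is s-cis to the C6-N7 bond.

Both barriers are electronic energies in the gas phase, counted from the separated molecules, on geometries from B3LYP-D3(BJ)/def2-SVP.

15.7 kcal/mol at M06-2X/def2-TZVP, 13.8 kcal/mol at ωB97M-V/def2-TZVP: this step's barrier moves by -1.9 kcal/mol between the two.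

Over 226 steps of the class, computed alike, that change has a median of -1.9 kcal/mol; its middle eight tenths run from -2.4 kcal/mol to -1.4 kcal/mol: this step lies inside that span.

The barrier at M06-2X/def2-TZVP with the class's median added came within 0.5 kcal/mol of the barrier at ωB97M-V/def2-TZVP in eight of ten or more of these steps: allow for as much on a next step of the class.

For this step too the sum came within the allowance: 13.8 kcal/mol, 0.0 kcal/mol from its barrier at ωB97M-V/def2-TZVP.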